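In the reaction `Fc1cc(F)cc([C:6]2([C:4](=[O:8])[N-:1][Br:3])CCC2)c1>>Fc1cc(F)cc([C:6]2([N:1]=[C:4]=[O:8])CCC2)c1.[Br-:3]`, does the new C6-N1 bond wait for the old bonds to change? As drawn, from left to right, this step is a Hofmann rearrangement of an N-haloamide anion to an isocyanate and a halide ion.

The structures set the task. On the left, C4 is a carbonyl carbon that bears O8 and the anionic nitrogen N1, and N1 also carries Br3. The carbon skeleton holds a four-membered ring of carbon atoms and a benzene ring with two fluorine atoms. C6 belongs to the four-membered ring, and the benzene ring is bonded to C6 directly. C4 hangs on C6 as well. On the right, C6 is bonded to N1, O8 stays on C4, and a free bromide ion has left the molecule. C6-N1 forms, while C6-C4 and N1-Br3 break. C4-N1 rises to a double bond.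

Three questions open up from this drawing. Does anything stand between the two ends? How long are the three bonds at the saddle point? Where does the negative charge go as Br3 departs?

On the first question, the path runs in one stage, and the saddle point has a single imaginary frequency of 434i cm-1. The optimised structure there has C6-N1 at 2.20 Å and C6-C4 at 1.82 Å and N1-Br3 at 2.52 Å at the transition state. On the reactant side, the two bonds that break begin from a C6-C4 distance of 1.57 Å at the reactant end of the path and an N1-Br3 distance of 1.96 Å. The new bond settles at a C6-N1 distance of 1.45 Å at the product end of the path.

Distances alone leave the comparison between different bonds open, and a common scale is needed: charges are IAO charges and bond orders are Wiberg bond orders in the IAO basis, at B3LYP-D3(BJ)/ma-def2-SVP (with p functions on hydrogen). On that scale, C6-N1 has made 21% of its change in bond order at the transition state, C6-C4 has made 45% of its change in bond order and N1-Br3 has made 62% of its change in bond order. In the sequence of events, along the path C6-C4 changes before C6-N1, and along the path N1-Br3 changes before C6-N1. The transition state is central, and on average the three forming and breaking bonds stand at 43% of their change in bond order at the transition state.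

Which bonds carry the motion across the saddle point? C6-C4 makes up 44% of the stretching of the three forming and breaking bonds in the imaginary mode, N1-Br3 makes up 41% of the stretching of the three forming and breaking bonds in the imaginary mode and C6-N1 makes up 16% of the stretching of the three forming and breaking bonds in the imaginary mode.

The charge question is settled by the atoms at either end of the departing bond. The calculation has Br3 with a charge of -0.10 e at the reactant end of the path and Br3 with a charge of -0.66 e at the transition state. The nitrogen, for its part, shows N1 with a charge of -0.57 e at the reactant end of the path and N1 with a charge of -0.38 e at the transition state.

How high is this passage, and where does the step end? Here the level is ωB97M-V/def2-TZVP//B3LYP-D3(BJ)/ma-def2-SVP (with p functions on hydrogen) in a conductor-like polarizable continuum model of water, energies are told in electronic energy and a barrier is measured from the reactant at its lowest located minimum, save where something else is named; the geometries were optimised in that medium too. The calculation arrives at a barrier that comes to 19.8 kcal/mol above the reactant at its lowest located minimum, in electronic energy at ωB97M-V/def2-TZVP//B3LYP-D3(BJ)/ma-def2-SVP (with p functions on hydrogen) in a conductor-like polarizable continuum model of water. On the far side of the saddle point, the computed step closes with a reaction energy of -37.3 kcal/mol between the separate, relaxed molecules of the two sides, in electronic energy at ωB97M-V/def2-TZVP//B3LYP-D3(BJ)/ma-def2-SVP (with p functions on hydrogen) in a conductor-like polarizable continuum model of water.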